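`[H]/[N:1]=[N+:9](\[C-:3]=C)[CH2:4]N`

Student: How far is the barrier of this step corrected, and what margin do I keep for a further step of its kind?

Tutor: Let us begin with what the drawing puts on and next to the reacting atoms: N9 carries a methylene, C4, with an amino group on it, C3 carries a terminal methylene through a double bond, and N1 carries a hydrogen, all in `[H]/[N:1]=[N+:9](\[C-:3]=C)[CH2:4]N>>[H]/[N:1]=[N:9]\[C:3](=C)[CH2:4]N`. A carbon-carbon bond forms and a carbon-nitrogen bond breaks: this pattern the step shares with the other members of its class, steps that start from one molecule, all from a public data set, all recomputed at one level. Of a structure only the changing bonds, and which of them have an atom in common, decide on membership; 10 non-hydrogen atoms is the largest member's size.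

Now take the reactant slowly. It is a neutral molecule with two formal charges on neighbouring atoms: the positive one on N9, the negative one on C3. N9 has three neighbours, joined to N1 by a double bond and to C3 and C4 by single bonds. C3 has two neighbours, N9 and its terminal methylene. In the step, C4 is the atom whose bonds change: C4-N9 breaks and C4-C3 forms. At the saddle point, C3, C4 and N9 form a three-membered ring, and N1 lies outside it. The product, `[H]/[N:1]=[N:9]\[C:3](=C)[CH2:4]N`, is an open-chain molecule with no formal charges. Its C3 now bears three neighbours, N9, C4 and the terminal methylene, and its N9 bears two, N1 and C3.

Measured from the minimum at the reactant end of the path, the two barriers share one level, B3LYP-D3(BJ)/def2-SVP, which also gave geometries and harmonic frequencies; the gas counts as ideal, 1 atm, 298.15 K; in this class one molecule passes through the saddle point. The Gibbs free energy of activation is the electronic barrier plus the changes in zero-point energy and thermal enthalpy, plus the entropy term, which is minus the temperature times the change in entropy. This step's barrier goes from 33.5 kcal/mol in electronic energy to 30.1 kcal/mol in free energy: by -3.4 kcal/mol. Taken alone the entropy term amounts to -0.5 kcal/mol; with one molecule, translation is kept and rotation nearly so, and what changes is vibration. Four in five of 135 counted steps of the class show a correction from -3.1 kcal/mol to -0.2 kcal/mol, median -1.6 kcal/mol; this step's correction lies under that range. With 1.6 kcal/mol taken off, the electronic barrier met the barrier in free energy within 1.5 kcal/mol in at least four of five counted steps; the same serves for a further step of the class. 33.5 kcal/mol less 1.6 kcal/mol leaves 31.9 kcal/mol; computed: 30.1 kcal/mol; the gap, 1.8 kcal/mol, lies outside the margin.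

How often such an estimate holds was counted on some computed cases of the class; for further cases it may hold less often.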